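`C[C:6](C)=[N+:2](c1c(F)c(F)c(F)c(F)c1F)[BH3-:9]`

A: C6 carries two methyl groups and is double-bonded to N2. N2 also carries a pentafluorophenyl group and is bonded to B9, and B9 carries three hydrogens, H9 among them. As drawn, the formal charge is positive on N2 and negative on B9.

B: And the step itself?

A: The reaction runs `C[C:6](C)=[N+:2](c1c(F)c(F)c(F)c(F)c1F)[BH3-:9]>>C[CH:6](C)[N:2](c1c(F)c(F)c(F)c(F)c1F)[BH2:9]`. The B9-H9 bond breaks and the H9-C6 bond forms, while C6-N2 drops to a single bond.

B: What do we call that?

A: The step drawn here, read from left to right, is a hydride shift from boron to carbon in the Lewis adduct of a borane and an imine. The step starts from the Lewis adduct of the borane and the imine, and the B-N bond stays; this calculation treats that adduct alone, in the gas phase.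

B: What would one expect from the structures alone?

A: The forecaster reasoned that H9 lay next to a strongly electrophilic carbon and had only to swing across N2. The forecaster expected the bridging hydrogen to cost some energy. It thought the pentafluorophenyl group would make C6 keener to accept hydride.

B: And the product side?

A: The forecaster reasoned that a strong carbon-hydrogen bond would replace a weak boron-hydrogen bond. It expected the nitrogen lone pair to donate into boron and the charge separation to vanish. All of this should make the step clearly downhill, and the short distance should keep the barrier in check.

B: How high is the climb, then?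

A: Let me fix the terms: unless something else is named, an energy here is an electronic energy at ωB97M-V/def2-TZVP on geometries from B3LYP-D3(BJ)/def2-SVP in the gas phase, and a barrier is counted from the reactant at its lowest located minimum. The climb comes to a barrier of 27.7 kcal/mol in electronic energy above the reactant at its lowest located minimum at ωB97M-V/def2-TZVP//B3LYP-D3(BJ)/def2-SVP in the gas phase. The blind forecast of 16.0 kcal/mol for the barrier in electronic energy above the reactant at its lowest located minimum at ωB97M-V/def2-TZVP//B3LYP-D3(BJ)/def2-SVP in the gas phase came out 11.7 kcal/mol too low.

B: Now go through the other kinds of energy.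

A: The next entry is a barrier of 27.2 kcal/mol in electronic energy with zero-point energy above the reactant at its lowest located minimum at ωB97M-V/def2-TZVP//B3LYP-D3(BJ)/def2-SVP in the gas phase. After that comes a barrier of 26.7 kcal/mol in enthalpy above the reactant at its lowest located minimum at ωB97M-V/def2-TZVP//B3LYP-D3(BJ)/def2-SVP in the gas phase.

B: And free energy?

A: The calculation arrives at a barrier of 28.1 kcal/mol in free energy (harmonic, 1 atm) above the reactant at its lowest located minimum at ωB97M-V/def2-TZVP//B3LYP-D3(BJ)/def2-SVP in the gas phase.

B: What about the low modes?

A: Their treatment brings a barrier of 27.9 kcal/mol in free energy (low modes after Grimme, 1 atm) above the reactant at its lowest located minimum at ωB97M-V/def2-TZVP//B3LYP-D3(BJ)/def2-SVP in the gas phase.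

B: What does a standard state actually specify?

A: It names the reference concentration of a dissolved species, or the reference pressure of a gas, at which its free energy is quoted. The counterparts here are a barrier of 28.1 kcal/mol in free energy (harmonic, 1 M) above the reactant at its lowest located minimum at ωB97M-V/def2-TZVP//B3LYP-D3(BJ)/def2-SVP in the gas phase and a barrier of 27.9 kcal/mol in free energy (low modes after Grimme, 1 M) above the reactant at its lowest located minimum at ωB97M-V/def2-TZVP//B3LYP-D3(BJ)/def2-SVP in the gas phase.

B: Keep the geometries and vary the method. What then?

A: On the geometries optimised at B3LYP-D3(BJ)/def2-SVP, the saddle point's and those of the minima on both sides, the barrier in electronic energy above the reactant at its lowest located minimum in the gas phase comes to 26.7 kcal/mol at B3LYP-D3(BJ)/def2-SVP, 26.2 kcal/mol at B3LYP-D3(BJ)/6-31G(d), 28.4 kcal/mol at ωB97X-D/def2-SVP, 29.0 kcal/mol at ωB97X-D/def2-TZVP and 27.7 kcal/mol at ωB97M-V/def2-TZVP.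

B: And counted against the level of the geometries?

A: Going from B3LYP-D3(BJ)/def2-SVP to B3LYP-D3(BJ)/6-31G(d)//B3LYP-D3(BJ)/def2-SVP, in electronic energy in the gas phase, moves the barrier, counted from the reactant at its lowest located minimum, by 0.5 kcal/mol, which counts as about the same. Going from B3LYP-D3(BJ)/def2-SVP to ωB97X-D/def2-SVP//B3LYP-D3(BJ)/def2-SVP, in electronic energy in the gas phase, raises the barrier, counted from the reactant at its lowest located minimum, by 1.7 kcal/mol. Going from B3LYP-D3(BJ)/def2-SVP to ωB97X-D/def2-TZVP//B3LYP-D3(BJ)/def2-SVP, in electronic energy in the gas phase, raises the barrier, counted from the reactant at its lowest located minimum, by 2.3 kcal/mol.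

B: Where does the step lead?

A: The path ends with a reaction energy of -27.0 kcal/mol in electronic energy between the minima at the two ends of the path at B3LYP-D3(BJ)/def2-SVP in the gas phase. The calculation reports a reaction energy of -27.0 kcal/mol in electronic energy between the minima at the two ends of the path at ωB97M-V/def2-TZVP//B3LYP-D3(BJ)/def2-SVP in the gas phase. The step also shows a reaction energy of -27.0 kcal/mol in electronic energy between the separate, relaxed molecules of the two sides at ωB97M-V/def2-TZVP//B3LYP-D3(BJ)/def2-SVP in the gas phase. The blind forecast of -30.0 kcal/mol for the reaction energy in electronic energy between the separate, relaxed molecules of the two sides at ωB97M-V/def2-TZVP//B3LYP-D3(BJ)/def2-SVP in the gas phase came out 3.0 kcal/mol too low.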